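`CCC[C:5]1=[C:9](C(=O)OC)[C:10](=[O:6])[C:2](=[O:1])[N:8]1C>>CCC/[C:5]([C:9](C(=O)OC)=[C:10]=[O:6])=[N:8]\C.[C-:2]#[O+:1]`

`COC(=O)[C:9]1=[C:5](C(F)(F)F)[N:8](C)[C:2](=[O:1])[C:10]1=O>>COC(=O)[C:9](/[C:5](C(F)(F)F)=[N:8]/C)=[C:10]=O.[C-:2]#[O+:1]`

The pair shown is made of two reactions of a single class: from left to right as drawn, a loss of carbon monoxide from a pyrrole-2,3-dione to an imidoylketene each time.

The propyl member and the trifluoromethyl member each have one molecule with a five-membered ring on the left-hand side. That ring runs from N8 through C2, C10, C9 and C5 back to N8, with a carbonyl group on C2 and another on C10. The right-hand side of each holds two molecules: carbon monoxide, made of C2 and O1, and the open-chain imidoylketene, which keeps every other atom of the left-hand molecule.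

Two ring bonds are gone, N8-C2 and C2-C10. No bond on the right joins two atoms that were apart on the left. Besides C2-O1, three bonds between atoms already joined are drawn differently: N8-C5 rises to a double bond, C10-C9 rises to a double bond, and C9-C5 drops to a single bond. C2-O1, a double bond on the left, is the triple bond of carbon monoxide on the right.

The one group that is changed is the group on C5: propyl in the propyl member, trifluoromethyl in the trifluoromethyl member. It sits on C5 on both sides, directly on an atom whose bonds to N8 and C9 change. From that group, N8 lies one atom away, and N8 is an end of the broken bond N8-C2.

The reaction energies compared come from the single level B3LYP-D3(BJ)/def2-SVP, for the gas phase; either member's reaction energy is a difference between the separate, relaxed molecules of the two sides: right-hand side less left-hand side; reaction energies are ranked with their signs, the more negative being the lower, and not ranked at 1.0 kcal/mol or less apart; structures are not part of the comparison: reactants and products are those of B3LYP-D3(BJ)/def2-SVP, and so are the harmonic frequencies; in the free energies the temperature is 298.15 K and each molecule is an ideal gas at 1 atm; one molecule ends as two in both reactions: translation and rotation are gained at the cost of vibration, a gain of entropy that the free energy counts and the electronic energy does not.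

The propyl member's reaction energy in electronic energy amounts to 42.0 kcal/mol, the trifluoromethyl member's to 35.2 kcal/mol; the difference comes to 6.8 kcal/mol, and the lower value belongs to the trifluoromethyl member.

The propyl member has a reaction energy of 24.8 kcal/mol in free energy, the trifluoromethyl member one of 19.2 kcal/mol; the trifluoromethyl member's reaction energy is the lower of the two, by 5.6 kcal/mol.

The trifluoromethyl member's reaction energy less the propyl member's equals the energy of an exchange on paper, in which the trifluoromethyl member's reaction runs forwards and the propyl member's backwards.

The step from electronic energy to free energy changes the reaction energy of the propyl member by -17.2 kcal/mol and that of the trifluoromethyl member by -16.0 kcal/mol; the difference reads -6.8 kcal/mol in electronic energy and -5.6 kcal/mol in free energy and so changes by 1.2 kcal/mol.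

Within the class (202 counted pairs from 139 reactions), 0.4 kcal/mol is the median size of a difference's change, 16.5 kcal/mol that of a reaction energy's shift; in eight pairs out of ten the change is 0.8 kcal/mol or less; ranking is possible in electronic energy for 150 pairs: in free energy the ranking comes out the same in 144, opposite in none, too close to call in 6; that count includes this pair.

Looking ahead to the next pair of this class, the difference in electronic energy serves as the estimate in free energy, to within 0.8 kcal/mol eight times out of ten; in 144 of the 150 ranked pairs the lower member stays the same; for a single reaction energy the median shift is 16.5 kcal/mol, two times the difference's 0.4 kcal/mol or more; the accuracy of the harmonic treatment is not what these counts test.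

Carried over unchanged, this pair's difference would be off by 1.2 kcal/mol, outside the 0.8 kcal/mol allowed; in electronic energy as in free energy, the lower reaction energy belongs to the trifluoromethyl member.

How often such an estimate holds was counted on some computed cases of the class; for further cases it may hold less often.

The electronic reaction energies are better taken from ωB97M-V/def2-TZVP, which on the same geometries gives +31.1 kcal/mol for the propyl member and +24.4 kcal/mol for the trifluoromethyl member.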